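Student: How high is the barrier when this chlorinated bicyclic compound gives up carbon dioxide, and what margin do I keep on a further step of the same class?

Tutor: The drawing is `CC(=O)[C:1]1=[CH:5][C@:11]2(Cl)[C:7](=O)[O:2][C@H:9]1[CH:4]=[CH:3]2>>O=[C:7]=[O:2].CC(=O)[c:1]1[cH:9][cH:4][cH:3][c:11](Cl)[cH:5]1`, and it places a chlorine atom on the bridgehead C11, which also carries the carbonyl carbon C7. The other bridgehead, C9, bears a hydrogen and the oxygen O2. C7 holds a carbonyl oxygen and is joined to O2, an ester link that spans C11 and C9. Next to C9 stands C1, which carries an acetyl group, and C5 lies between C1 and C11.

As drawn, from left to right, this step is a retro-Diels-Alder loss of carbon dioxide from the bicyclic adduct of a 2-pyrone and an alkyne.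

Two bonds break: C11-C7 and C9-O2. O2-C7 rises to a double bond, and C7 leaves with its two oxygens as carbon dioxide. C5-C1 and C3-C4, drawn double, and C11-C3, C11-C5, C4-C9 and C9-C1, drawn single, become the bonds of one benzene ring. On that ring C11 now bears the chlorine alone and C9 the hydrogen alone, and the chlorine and the acetyl group stand on either side of C5.

The two barriers are taken from the reactant at its lowest located minimum; one level serves throughout, B3LYP-D3(BJ)/def2-SVP in the gas phase, for geometries and harmonic frequencies too; in this class one molecule passes through the saddle point. At absolute zero the vibrations still hold energy, the zero-point energy; its change up to the saddle point corrects the electronic barrier. This step has an electronic barrier of 15.6 kcal/mol; with zero-point energy it stands at 13.9 kcal/mol: a correction of -1.7 kcal/mol. Counted over 356 of the class's steps, the correction has a median of -1.7 kcal/mol; the middle four fifths reach from -1.9 kcal/mol to -1.5 kcal/mol; the step told here lies inside that range. With 1.7 kcal/mol taken off, the electronic barrier met the barrier with zero-point energy within 0.2 kcal/mol in at least four of five counted steps; the same serves for a further step of the class. On this step the rule predicts 13.9 kcal/mol, the calculation finds 13.9 kcal/mol, 0.0 kcal/mol away, inside the margin.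

How often such an estimate holds was counted on some computed cases of the class; for further cases it may hold less often.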